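Let us start with what stands on the board: `C[C:4]1(O)[NH:2][C:1](=O)[CH2:7]1`, a ring of four atoms. C4 carries a methyl group, a hydroxyl group and the ring nitrogen N2. N2 has one hydrogen and is joined to the carbonyl carbon C1. C7 is a methylene group, held between C1 and C4. On the product side we have two fragments, `[H]/[N:2]=[C:4](\C)O` and `O=[C:1]=[CH2:7]`. The ring must therefore come apart across two opposite sides. C4-C7 breaks. N2-C1 breaks. Of the two ring bonds that stay, C4-N2 rises to a double bond in the one fragment, and C7-C1 rises to a double bond in the other.

Before any number, we note what a forecaster who saw only these structures made of them. The forecaster reasoned that positive charge growing on C4 would be supported by the lone pairs of the hydroxyl oxygen and of N2 and by the methyl group. It reasoned that negative charge growing on C7 would spread onto the carbonyl oxygen next door. The forecaster held that N2-C1 is an amide bond with some double-bond character, so it should resist stretching. From this it expected C4-C7 to go first and N2-C1 to give way afterwards, in two recognizable stages around one barrier. The forecaster thought that two bonds are given up for less comfortable fragments, so that the barrier should stay high even with the help of the groups on C4. It judged that the cleavage needed at C4-C7 would put the transition state midway along the path.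

Now we walk the path from the reactant end. Two conventions go on the board beforehand. On energies: unless something else is named, an energy here is an electronic energy at B3LYP-D3(BJ)/def2-SVP in the gas phase, and a barrier is counted from the minimum at the reactant end of the path. On the bonds: the charges are IAO charges and the bond orders are of Wiberg's kind, in the IAO basis.

We look at the two opposite sides of the ring, where the stretch opens: at 1% of the stretch of the path in which the bonds change the electronic energy at B3LYP-D3(BJ)/def2-SVP in the gas phase is 11.4 kcal/mol above the minimum at the reactant end of the path, with C4-C7 at 1.62 Å (bond order 0.92), N2-C1 at 1.40 Å (1.09).

Next we ask for the top of the path. The calculation gives a barrier of 49.1 kcal/mol in electronic energy above the minimum at the reactant end of the path at B3LYP-D3(BJ)/def2-SVP in the gas phase. Beside it, on the same geometries, the calculation gives a barrier of 53.4 kcal/mol in electronic energy above the minimum at the reactant end of the path at ωB97M-V/def2-TZVP//B3LYP-D3(BJ)/def2-SVP in the gas phase. On the height: the blind forecast of 38.0 kcal/mol for the barrier in electronic energy above the minimum at the reactant end of the path at B3LYP-D3(BJ)/def2-SVP in the gas phase came out 11.1 kcal/mol too low.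

Where on the stretch does that top lie? The calculation finds that the transition state comes at 63% of the stretch of the path in which the bonds change. On its place: the blind forecast that the transition state would be central holds: judged by how far the bond changes have come, the transition state is central.

Which of the two breaking bonds has come further there? The bond orders say that at the transition state, N2-C1 is less advanced than C4-C7. On the sequence: the blind forecast that C4-C7 would change before N2-C1 along the path holds: along the path C4-C7 changes before N2-C1.

Does that sequence split the path into separate parts? On the shape: the forecast that the path would run in two stages does not hold: along the path the bonds change in one stage.

What remains is the product end, where we look once again at the same two distances between the fragments: at 99% of the stretch of the path in which the bonds change the electronic energy at B3LYP-D3(BJ)/def2-SVP in the gas phase is 32.2 kcal/mol above the minimum at the reactant end of the path, with C4-C7 at 2.88 Å (bond order 0.01), N2-C1 at 2.25 Å (0.12).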